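The step as drawn is `CC1(O)[CH2:1][CH:4]1[OH:2].C[CH:5]=[CH2:3]>>CC(O)([CH2:1][CH:5](C)[CH3:3])[CH:4]=[O:2]`. The forecaster thought first of a concerted ene-type addition, with six atoms acting in one cyclic array. Partner A is `CC1(O)[CH2:1][CH:4]1[OH:2]`, which bears C1, O2, C4 and H2, and partner B is `[CH2:3]=[CH:5]C`, which bears C3 and C5. In partner A, C1 and C4 are two members of a three-membered ring. C4 carries the hydroxyl group made up of O2 and H2, and the third ring carbon carries a methyl group and a second hydroxyl group. Partner B has its double bond between C3 and C5, and C5 bears the methyl group. Across the step C3-H2 and C5-C1 form, O2-H2 and C1-C4 break, C4-O2 rises to a double bond and C5-C3 drops to a single bond. The product is an open chain in which C4 is an aldehyde carbon, attached to the carbon that keeps the methyl and hydroxyl groups.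

The forecaster reasoned that H2 would leave O2 for C3, that C5 would attack C1 and that the ring would open in the same motion. The forecaster argued that a cyclic geometry, loss of an oxygen-hydrogen bond and cleavage of a carbon-carbon bond in one stroke would all carry a cost. It reasoned that the weak ring bond should keep that cost below the barriers of ordinary ene reactions. The forecaster expected H2 to sit roughly midway between O2 and C3. It reasoned that C5-C1 should still be long at the transition state because a carbon-carbon bond to a neutral alkene should form late. The forecaster judged that the transition state should be central.

The height of the barrier is the opening question. What follows is electronic energy at ωB97M-V/def2-TZVP on geometries from B3LYP-D3(BJ)/def2-SVP in the gas phase wherever nothing else is named, with each barrier counted from the separated molecules. For this step the calculation finds a barrier in electronic energy above the separated molecules at ωB97M-V/def2-TZVP//B3LYP-D3(BJ)/def2-SVP in the gas phase that comes to 43.7 kcal/mol. The blind forecast of 36.0 kcal/mol for the barrier in electronic energy above the separated molecules at ωB97M-V/def2-TZVP//B3LYP-D3(BJ)/def2-SVP in the gas phase came out 7.7 kcal/mol too low.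

The geometry comes next, beginning with the hydrogen in transit. The optimised structures have O2-H2 at 0.97 Å at the reactant end of the path and O2-H2 at 1.36 Å at the transition state. On the receiving carbon the computed values are C3-H2 at 1.10 Å at the product end of the path and C3-H2 at 1.25 Å at the transition state. The forecast of 1.45 Å for C3-H2 came out 0.20 Å too long. The new carbon-carbon contact spans C5-C1 at 1.54 Å at the product end of the path and C5-C1 at 2.43 Å at the transition state. The forecast of 2.25 Å for C5-C1 came out 0.18 Å too short. Inside the ring, the opening bond has C1-C4 at 1.52 Å at the reactant end of the path and C1-C4 at 1.83 Å at the transition state.

The motion across the barrier gives a further view of the step. The path has a single stage, with a single imaginary frequency of 901i cm-1. O2-H2 makes up 55% of the stretching of the four forming and breaking bonds in the imaginary mode, and C3-H2 makes up 39% of the stretching of the four forming and breaking bonds in the imaginary mode. Between the frontier orbitals of the two partners, the gap from the HOMO of partner A to the LUMO of partner B at B3LYP-D3(BJ)/def2-SVP, 7.2 eV, is smaller than the gap from the HOMO of partner B to the LUMO of partner A at B3LYP-D3(BJ)/def2-SVP, 8.4 eV.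

How far each bond has come is a matter of electron count. Bond orders are Wiberg bond orders in the IAO basis and charges are IAO charges, at B3LYP-D3(BJ)/def2-SVP. Partner A has taken up 0.03 e of charge at the transition state, and partner B has given up 0.03 e of charge at the transition state. The two bonds to H2 show C3-H2 with a bond order of 0.56 at the transition state and O2-H2 with a bond order of 0.31. C3-H2 stands at 58% of its change in bond order, and O2-H2 stands at 62% of its change in bond order. Among the carbon skeleton, C5-C1 stands at 32% of its change in bond order, and C1-C4 stands at 42% of its change in bond order. On average the four forming and breaking bonds stand at 48% of their change in bond order. The blind forecast that the transition state would be central holds: this is a central transition state.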